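How high is the barrier for carrying silicon from one end of this allyl chain to the other, and how far does that number differ from level to level?

Start with the bonds in the drawing, `CCC/[CH:6]=[CH:3]/[CH2:5][Si:8](F)(F)F>>CCC[C@@H:6]([CH:3]=[CH2:5])[Si:8](F)(F)F`: Si8-C6 forms and Si8-C5 breaks. On the left, the trifluorosilyl group stands on C5, a methylene end, and the double bond runs between C3 and C6, with the propyl chain on C6. On the right, the same group stands on C6, which still carries the propyl chain, and C3 and C5 make up a vinyl group. The double bond therefore changes place as well: C5-C3 rises to a double bond and C3-C6 drops to a single bond. The step drawn here, read from left to right, is a 1,3-silyl shift of an allylsilane.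

The saddle point and the minima on both sides were optimised at B3LYP-D3(BJ)/def2-SVP, and those geometries then served for single points at ωB97X-D/6-311+G(d,p) and at ωB97X-D/def2-TZVP. Two questions are open. What does going from the geometry's own level to each of the others do to the barrier? And how high is the saddle point above the reactant at each of the three levels?

Energies are given in electronic energy at B3LYP-D3(BJ)/def2-SVP in the gas phase and a barrier is counted from the reactant at its lowest located minimum, unless something else is named. Take the first of the two single-point levels. Set against B3LYP-D3(BJ)/def2-SVP, ωB97X-D/6-311+G(d,p)//B3LYP-D3(BJ)/def2-SVP moves the barrier, counted from the reactant at its lowest located minimum, by 0.6 kcal/mol: the two values count as about the same; both barriers are in electronic energy in the gas phase. Now the second one. Set against B3LYP-D3(BJ)/def2-SVP, ωB97X-D/def2-TZVP//B3LYP-D3(BJ)/def2-SVP moves the barrier, counted from the reactant at its lowest located minimum, by 0.6 kcal/mol: the two values count as about the same; both barriers are in electronic energy in the gas phase.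

With the shifts in hand, the barriers themselves can be laid out, beginning at the level of the geometry. The barrier in electronic energy above the reactant at its lowest located minimum in the gas phase, always with the saddle point and the minima on both sides as optimised at B3LYP-D3(BJ)/def2-SVP, comes to 47.6 kcal/mol at B3LYP-D3(BJ)/def2-SVP, 48.2 kcal/mol at ωB97X-D/6-311+G(d,p) and 48.2 kcal/mol at ωB97X-D/def2-TZVP.

The other end of the path remains: what separates the product from the reactant in energy? The calculation arrives at a reaction energy that comes to 3.8 kcal/mol in electronic energy between the reactant and the product, each at its lowest located minimum at B3LYP-D3(BJ)/def2-SVP in the gas phase. Beside that stands a reaction energy that comes to 3.4 kcal/mol in electronic energy between the reactant and the product, each at its lowest located minimum at ωB97X-D/6-311+G(d,p)//B3LYP-D3(BJ)/def2-SVP in the gas phase. Last comes a reaction energy that comes to 3.8 kcal/mol in electronic energy between the reactant and the product, each at its lowest located minimum at ωB97X-D/def2-TZVP//B3LYP-D3(BJ)/def2-SVP in the gas phase.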